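`COC(=O)[C@@]1(CO)C[C@@H:3]2[C:6](=O)[O:8][C@H:7]1[CH:1]=[CH:4]2`

Next to C7 sits a quaternary ring carbon carrying a methyl ester group and a hydroxymethyl group, and that is the one substituted spot in the labelled reaction: `COC(=O)[C@@]1(CO)C[C@@H:3]2[C:6](=O)[O:8][C@H:7]1[CH:1]=[CH:4]2>>O=[C:6]=[O:8].COC(=O)[C@@]1(CO)C[CH:3]=[CH:4][CH:1]=[CH:7]1`. As drawn, from left to right, this step is a retro-Diels-Alder loss of carbon dioxide from the bicyclic adduct of a 2-pyrone and an alkene. Notes on the reactant, `COC(=O)[C@@]1(CO)C[C@H:3]2[CH:4]=[CH:1][C@@H:7]1[O:8][C:6]2=O`: C3 and C7 are the bridgeheads, each with one hydrogen, and three bridges of two atoms each run between them. One bridge is the lactone: C6 is bonded to C3, O8 is bonded to C7, C6 and O8 are bonded to each other, and C6 also carries a carbonyl oxygen. The second bridge is the alkene: C4 sits on C3, C1 sits on C7, a double bond joins C4 and C1, and each of these two carbons has one hydrogen. The third bridge is a ring methylene on C3, joined to that quaternary carbon on C7. Two bonds break, C3-C6 and C7-O8, and both tie the lactone bridge to the bridgeheads. That bridge departs as carbon dioxide, `O=[C:6]=[O:8]`, in which O8-C6 rises to a double bond. New in the remaining six-membered ring, `COC(=O)[C@]1(CO)[CH:7]=[CH:1][CH:4]=[CH:3]C1`: C3-C4 rises to a double bond, C1-C7 rises to a double bond, and C4-C1 drops to a single bond, which gives a diene running from C3 to C7. C3 and C7 now each bear one hydrogen and ring carbons alone. Geometries from B3LYP-D3(BJ)/def2-SVP; on them electronic energies in the gas phase, barriers from the reactant at its lowest located minimum. From B3LYP-D3(BJ)/def2-SVP to ωB97M-V/def2-TZVP this step's barrier goes from 31.0 kcal/mol to 39.2 kcal/mol: by +8.2 kcal/mol. Over 244 steps of the class, computed alike, that change has a median of +6.9 kcal/mol; its middle eight tenths run from +6.3 kcal/mol to +7.3 kcal/mol: this step lies over the upper end of that span. The barrier at ωB97M-V/def2-TZVP of a next step computed alike is estimated by its barrier at B3LYP-D3(BJ)/def2-SVP with the class's median added, give or take 0.6 kcal/mol: in the class itself that held for eight of ten or more of the steps. With nothing added this step's barriers at B3LYP-D3(BJ)/def2-SVP and at ωB97M-V/def2-TZVP lie 8.2 kcal/mol apart; once the median is added the distance is 1.3 kcal/mol (the sum: 37.9 kcal/mol): outside the allowance. This step is one of the 244 steps counted.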